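The forecaster had only the drawn structures, the list of bonds that change, and the method to be used. It had no geometry, no energy and no orbital picture of the saddle point. What can be read off the drawing is this: partner A is `C[N-:5][N+:2]#[C:8]C(=O)OC`, which bears N2, N5 and C8, and partner B is `[CH:4]1=[CH:9]C1`, which bears C4 and C9. In partner A the atoms C8, N2 and N5 stand in a row, C8 carries the ester group and N5 carries a methyl group. Partner B is a ring of three carbons with C9 and C4 joined by the double bond. In the product C8-C9 forms and N5-C4 forms, so a new ring of five atoms is closed and is fused to the three-membered ring. The whole change is `COC(=O)[C:8]#[N+:2][N-:5]C.C1[CH:9]=[CH:4]1>>COC(=O)[C:8]1=[N:2][N:5](C)[C@@H:4]2C[C@H:9]12`.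

From there the forecaster reasoned about the two ends of partner A. It thought that the ester group would pull electrons away from C8 and make that carbon the end that accepts electrons. The forecaster pictured the double bond of the small ring as a good giver of electrons. It expected the new carbon-carbon bond to be shorter at the saddle point than the new nitrogen-carbon bond, and it thought that the methyl group would shield the nitrogen end somewhat. The forecaster argued that the reaction should release a great deal of energy, since two single bonds would be bought with weak pi bonds and the small ring would relax. It therefore expected an early transition state with both new bonds still long. The barrier should be low in the forecaster's view, even when counted from the complex of the two molecules.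

Now to the optimised saddle point, where the reacting atoms form a ring of five. Its geometry has C8-C9 at 2.38 Å at the transition state. For this carbon-carbon contact, the forecast of 2.20 Å for C8-C9 is 0.18 Å shorter than the calculated value. On the other side of the ring stands N5-C4 at 2.58 Å. The forecast of 2.45 Å for N5-C4 is 0.13 Å shorter than the calculated value and counts as a hit. For scale, the finished molecule has C8-C9 at 1.49 Å at the product end of the path and N5-C4 at 1.44 Å. The vibration that carries the system over the top appears as a single imaginary frequency of 279i cm-1, and in it C8-C9 makes up 71% of the stretching of the two forming bonds in the imaginary mode.

How far have the bonds come at that point? A word on terms: by bond order is meant the Wiberg bond order in the IAO basis, by charge the IAO charge, at B3LYP-D3(BJ)/def2-SVP. Counted that way, the bond order of C8-C9 at the transition state, 0.18, and that of N5-C4, 0.14, are about the same. Among the old bonds the calculation finds C9-C4 with a bond order of 1.75 at the transition state and C8-N2 with a bond order of 2.02. As a measure of progress, on average the two forming bonds stand at 15% of their change in bond order. Regarding the position of the saddle point on the path, the blind forecast that the transition state would be early holds: this is an early transition state. Along the way from one minimum to the other, along the path the bonds change in one stage.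

The orbitals and the flow of charge come next. In the frontier orbitals, the gap from the HOMO of partner B to the LUMO of partner A at B3LYP-D3(BJ)/def2-SVP, 5.7 eV, is smaller than the gap from the HOMO of partner A to the LUMO of partner B at B3LYP-D3(BJ)/def2-SVP, 6.6 eV. In terms of charge between the two molecules, partner A has given up 0.03 e of charge at the transition state.

That leaves the energies, and a convention for them: unless something else is named, an energy here is a free energy (low modes after Grimme, 1 atm) at PBE0-D3(BJ)/def2-TZVP on geometries from B3LYP-D3(BJ)/def2-SVP in the gas phase, and a barrier is counted from the complex of the two partners. The cost of bending the two molecules into their saddle-point shapes is unevenly shared: the electronic distortion energy of partner A at B3LYP-D3(BJ)/def2-SVP in the gas phase, 7.0 kcal/mol, is larger than that of partner B, 1.9 kcal/mol. Against this cost stands an electronic interaction energy of -10.1 kcal/mol between the two distorted partners at the transition state at B3LYP-D3(BJ)/def2-SVP in the gas phase. From end to end the step comes with a -86.8 kcal/mol reaction energy in free energy (low modes after Grimme, 1 atm) between the minima at the two ends of the path at PBE0-D3(BJ)/def2-TZVP//B3LYP-D3(BJ)/def2-SVP in the gas phase. A different functional on the same geometries yields a 7.1 kcal/mol barrier in free energy (low modes after Grimme, 1 atm) above the complex of the two partners at ωB97X-D/def2-SVP//B3LYP-D3(BJ)/def2-SVP in the gas phase. The climb over the saddle point comes out as a 5.5 kcal/mol barrier in free energy (low modes after Grimme, 1 atm) above the complex of the two partners at PBE0-D3(BJ)/def2-TZVP//B3LYP-D3(BJ)/def2-SVP in the gas phase. Set against that value, the blind forecast of 11.0 kcal/mol for the barrier in free energy (low modes after Grimme, 1 atm) above the complex of the two partners at PBE0-D3(BJ)/def2-TZVP//B3LYP-D3(BJ)/def2-SVP in the gas phase lies 5.5 kcal/mol over the calculated value.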